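Question: at the saddle point of the step `CCC[C:5]#[N+:1][S-:4].CS[CH:6]=[CH2:8]>>CCC[C:5]1=[N:1][S:4][C@H:6](SC)[CH2:8]1`, what share of their way have the forming bonds come, and where does that share stand among steps of the same class?

C5-C8 and S4-C6 have to be made. C5-N1 drops from a triple to a double bond, and C8-C6 drops from a double to a single bond. Two bonds form, and no bond is marked as breaking outright.

As drawn, from left to right, this step is a 1,3-dipolar cycloaddition of a nitrile sulfide to an alkene.

The nitrile sulfide `CCC[C:5]#[N+:1][S-:4]` is an open chain of three heavy reacting atoms, C5, N1 and S4, with a propyl group on its carbon end. It is drawn with a triple bond from C5 to N1 and a single bond from N1 to S4, a formal positive charge on N1 and a formal negative charge on S4. N1 carries no substituent beyond its two chain neighbours, and S4 is bonded to N1 alone. The propyl group is attached to C5 through a methylene carbon.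

The alkene `[CH2:8]=[CH:6]SC` has C6 and C8 as its two doubly bonded carbons. C6 bears a methylthio group and one hydrogen, which places a sulfur atom directly on a reacting carbon. C8 is an unsubstituted methylene end with two hydrogens.

The labels fix how the ends pair up. The carbon end of the chain, C5, is joined to the methylene end, C8, and the sulfur end, S4, is joined to the carbon that bears the methylthio group, C6.

The product `CCC[C:5]1=[N:1][S:4][C@H:6](SC)[CH2:8]1` contains a five-membered ring. Going round it, the atoms run C5, N1, S4, C6, C8 and back to C5. C5 keeps its propyl group and is now double-bonded to N1, while N1 and S4 stay joined by a single bond and have lost their formal charges. C6 now holds two sulfur atoms, S4 in the ring and the methylthio sulfur outside it, and is drawn as a stereocentre of one configuration. C8 remains a methylene, now lying between C5 and C6.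

At B3LYP-D3(BJ)/def2-SVP in the gas phase: electronic energies, counted from the complex of the two partners; a bond's progress is the share made of its change in Wiberg bond order between the path's two ends. 11.6 kcal/mol is the barrier, -33.2 kcal/mol the reaction energy. At the saddle point C5-C8 measures 2.15 Å (bond order 0.33) and S4-C6 measures 2.98 Å (bond order 0.20). At the saddle point the two forming bonds have come 27% of their way on the mean; its class, 410 steps computed alike, has a median of 27%, with eight of ten from 22% to 32%: this step lies inside that span. Halved at the median of their reaction energies, -33.6 kcal/mol, these steps show a median of 26% at the saddle points of the more downhill half and of 29% in the other half: in this class the bonds have come less far at the saddle points of the more downhill steps; this step is of the less downhill half. Three classes computed alike, in the order of their median reaction energies, each with that median and with the median of how far the bonds have come at its saddle points: this step's own class, 410 steps: -33.6 kcal/mol, 27%; 45 steps of the kind a 1,3-dipolar cycloaddition of an azimine to an alkene: -26.9 kcal/mol, 39%; 54 steps of the kind an ester pyrolysis (syn elimination of an acid from a carboxylic or carbonic ester): +9.6 kcal/mol, 53%. Eight of ten or more of the steps of this step's class keep within 5 points of its median; allow for as much on a next step of the class; less far the more downhill that next step is. On the same geometries the more reliable ωB97M-V/def2-TZVP gives this step a barrier of 16.1 kcal/mol and a reaction energy of -41.3 kcal/mol. At ωB97M-V/def2-TZVP the median reaction energy for this step's class would be about -44 kcal/mol in place of -33.6 kcal/mol.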